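What exactly is drawn? The reaction is `[C:1]([C@]1(CO)S[C@@H](n2cc(c([nH]c2=O)=O)C)C=C1)#[CH:8].c1c(ccc(c1)F)C[N:4]=[N+:2]=[N-:9]>>[cH:8]1[c:1]([C@]2(CO)S[C@@H](n3c([nH]c(=O)c(c3)C)=O)C=C2)[n:9][n:2][n:4]1Cc1ccc(F)cc1`. In the substrate, C8 carries a hydrogen, while C1 is bonded to a ring carbon that also bears a hydroxymethyl group, the ring sulfur and a ring alkene carbon. In the fluorobenzyl azide, N4 bears the benzylic methylene group, N2 stands in the middle and N9 is the bare terminal nitrogen. This is a cycloaddition of an azide to a terminal alkyne that gives the 1,4-triazole. Two new bonds have to form, C8-N4 and C1-N9, so a ring closes through C1, C8, N4, N2 and N9.

What could be said from the structures? The forecaster was shown the drawings, the changing bonds, the method and what was asked, and no number. The forecaster reasoned that the alkyne carried no strong acceptor and that the fluorobenzyl group would act like a simple alkyl substituent. The forecaster expected the barrier to resemble that of an ordinary alkyl azide with a monosubstituted alkyne. Much of the cost should come from bending the azide and the alkyne. Attraction between the two large partners should lower the energy, and the quaternary centre next to C1 should push slightly the other way. The forecaster expected C8-N4 to be the shorter forming bond, since C8 could approach closely and N4 should carry substantial orbital density. The forecaster expected C1-N9 to be the longer one, since the quaternary group should resist close approach. The structures and energies were produced by OrbMol v2, a neural network potential. The potential was built to copy ωB97M-V/def2-TZVPD. A small network trained on similar steps at the potential's target DFT level corrected geometries and energies alike.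

How long are these two bonds at the saddle point? The computed structure has C8-N4 of length 2.11 Å and C1-N9 at 2.14 Å at the saddle point. On the bond to the terminal carbon, the guess of 2.06 Å for C8-N4 came out 0.05 Å too short. The forecast of 2.20 Å for C1-N9 was 0.06 Å too long.

Distances alone leave open how much bonding exists there, so what do the bond orders say? Here Wiberg bond orders and charges come from GFN2-xTB. The forming bonds show C8-N4 with a bond order of 0.29 in the transition state and C1-N9 with a bond order of 0.28. The alkyne and azide bonds appear as C8-C1 with a bond order of 2.54, N4-N2 with a bond order of 1.45 and N2-N9 with a bond order of 2.11.

What is the barrier? For the energies, the scale is gas-phase electronic energy, from the separate molecules. The calculation returns an activation barrier of 18.1 kcal/mol. The blind guess of 18.0 kcal/mol for the barrier lay 0.1 kcal/mol too low. A single starting conformer lies behind the barrier.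

What separates the two sides of the step? They differ by a reaction energy of -80.4 kcal/mol between the separated, relaxed molecules of both sides. A hydrogen bond that is not drawn joins a hydroxyl hydrogen to N9 at the end.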